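Start with the bonds in `Brc1ccc([C@@H:3]2[CH:1]=[CH:4][S:7]2)cc1>>Brc1ccc(/[CH:3]=[CH:1]/[CH:4]=[S:7])cc1`. S7-C3 breaks. S7-C4 rises to a double bond, C1-C3 rises to a double bond, and C4-C1 drops to a single bond. What do you see in the drawing on the left? A four-membered ring of one sulfur and three carbons, carrying a bromophenyl group. That group sits on C3 on both sides of the arrow, and none of its bonds is on our list. Now cut S7-C3 with your pencil. The ring is open, and you are left with a chain running C3, C1, C4, S7, with a double bond at each end.

The step drawn here, read from left to right, is a four-electron ring opening of a 2H-thiete.

So what do you want to know about this step? How high is the barrier? From which point do you count it? And does the number stay put when you change the level of theory or the surroundings? Keep those questions apart, because one saddle point can carry several correct numbers.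

We need a convention before any energy: barriers are counted from the reactant at its lowest located minimum; unless something else is named they are given in electronic energy, in the gas phase, at ωB97M-V/def2-TZVP//B3LYP-D3(BJ)/def2-SVP. On that footing, the calculation places the saddle point at a 22.3 kcal/mol barrier in electronic energy above the reactant at its lowest located minimum at ωB97M-V/def2-TZVP//B3LYP-D3(BJ)/def2-SVP in the gas phase.

Now the starting point. This step begins from a single molecule. Where does the path itself begin? The climb comes out as a 22.3 kcal/mol barrier in electronic energy above the minimum at the reactant end of the path at ωB97M-V/def2-TZVP//B3LYP-D3(BJ)/def2-SVP in the gas phase.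

Next, the level of theory. Leave every geometry alone and change only the energy evaluation. What happens? With the saddle point and the minima on both sides kept as optimised at B3LYP-D3(BJ)/def2-SVP, the barrier in electronic energy above the reactant at its lowest located minimum in the gas phase comes to 14.5 kcal/mol at B3LYP-D3(BJ)/def2-SVP, 14.2 kcal/mol at B3LYP-D3(BJ)/def2-TZVP, 18.6 kcal/mol at PBE0-D3(BJ)/def2-SVP and 22.3 kcal/mol at ωB97M-V/def2-TZVP.

How does each of these compare with the level of the geometry itself? Take them one at a time. In electronic energy in the gas phase, the change from B3LYP-D3(BJ)/def2-SVP to B3LYP-D3(BJ)/def2-TZVP//B3LYP-D3(BJ)/def2-SVP moves the barrier, counted from the reactant at its lowest located minimum, by 0.3 kcal/mol, which counts as about the same. For the other comparison on that footing, in electronic energy in the gas phase, the change from B3LYP-D3(BJ)/def2-SVP to PBE0-D3(BJ)/def2-SVP//B3LYP-D3(BJ)/def2-SVP raises the barrier, counted from the reactant at its lowest located minimum, by 4.1 kcal/mol.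

Last, the surroundings. You have two solvents here, each with two continuum models, so take them in turn. For the first solvent, going from the gas phase to a conductor-like polarizable continuum model of acetonitrile at B3LYP-D3(BJ)/def2-SVP, in electronic energy, lowers the barrier, counted from the reactant at its lowest located minimum, by 1.5 kcal/mol. With its second model, going from the gas phase to the SMD (solvation model based on density) continuum model of acetonitrile at B3LYP-D3(BJ)/def2-SVP, in electronic energy, lowers the barrier, counted from the reactant at its lowest located minimum, by 1.6 kcal/mol. Turning to the other solvent, going from the gas phase to a conductor-like polarizable continuum model of toluene at B3LYP-D3(BJ)/def2-SVP, in electronic energy, moves the barrier, counted from the reactant at its lowest located minimum, by 0.7 kcal/mol, which counts as about the same. With its second model, going from the gas phase to the SMD (solvation model based on density) continuum model of toluene at B3LYP-D3(BJ)/def2-SVP, in electronic energy, moves the barrier, counted from the reactant at its lowest located minimum, by 1.0 kcal/mol, which counts as about the same.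

Where does the step lead? To the open chain `S=C/C=C/c1ccc(Br)cc1`, with the ring gone. For the whole step the calculation reports a -12.9 kcal/mol reaction energy in electronic energy between the minima at the two ends of the path at B3LYP-D3(BJ)/def2-SVP in the gas phase. The closing figure is a -4.7 kcal/mol reaction energy in electronic energy between the minima at the two ends of the path at ωB97M-V/def2-TZVP//B3LYP-D3(BJ)/def2-SVP in the gas phase.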